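Which bonds change in `O=C1C[N:6]2[CH2:1][CH2:9][C@@H:2]12>>[CH2:1]=[CH2:9].O=C1C[N:6]=[CH:2]1`, and what barrier does this step have?

The bonds change in a ring of four reacting atoms at the saddle point: N6, C1, C9 and C2. Sorted by what happens to the bonds, this step stands with steps that start from one molecule, from two public data sets, recomputed at one level, in which likewise a carbon-carbon bond breaks, a carbon-nitrogen bond breaks, a carbon-carbon single bond becomes a double bond and a carbon-nitrogen single bond becomes a double bond. Membership goes by the changing bonds and by which of them share an atom, not by what else the molecule bears; the largest member has 9 non-hydrogen atoms.

The reactant is a fused bicycle of two four-membered rings that share the N6-C2 bond, and it bears one ketone group. One ring holds N6, C1, C9 and C2, with C1 and C9 as methylene groups. The other ring holds N6, C2, the carbonyl carbon on C2 and a methylene group that links this carbonyl carbon to N6. N6 is a tertiary amine nitrogen with C1, C2 and that methylene group as neighbours. C2 carries one hydrogen and is a stereocentre as drawn. In the step, C9-C2 breaks and N6-C1 breaks, while C1-C9 rises to a double bond and N6-C2 rises to a double bond. New in the products are ethene, made of C1 and C9, and an imine within the four-membered ring of the ketone, where N6 has two neighbours and C2, with its one hydrogen, is no stereocentre.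

Both barriers count from the minimum at the reactant end of the path, at B3LYP-D3(BJ)/def2-SVP in the gas phase, with geometries and harmonic frequencies of that level; in this class one molecule passes through the saddle point. The energy that vibrations keep at absolute zero, the zero-point energy, differs between starting point and saddle point: that difference is added to the electronic barrier. -3.9 kcal/mol: that is the correction of this step, whose barrier is 84.0 kcal/mol in electronic energy and 80.1 kcal/mol with zero-point energy. 77 of this class's steps give a median correction of -3.1 kcal/mol; their middle four fifths span -3.9 kcal/mol to -1.9 kcal/mol; the step told here lies at the lower end of that range. Taking 3.1 kcal/mol off the electronic barrier of each of these steps gave the one with zero-point energy to within 1.2 kcal/mol in at least four cases in five: the margin to keep. Tried on this step: 84.0 kcal/mol with 3.1 kcal/mol taken off comes to 80.9 kcal/mol; the calculation gives 80.1 kcal/mol: 0.8 kcal/mol off, inside the margin.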